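Look first at what sits on each reacting atom. One reactant is `FC(F)[C:4]#[N+:7][S-:5]`: a chain of three atoms, C4, N7 and S5, with a difluoromethyl group on C4, a formal plus charge on N7 and a formal minus charge on S5. The other reactant is the alkene `COC[CH:6]=[C:8](C)C`. Its double bond joins C6 and C8. C6 carries one hydrogen and a methoxymethyl group, while C8 carries two methyl groups and no hydrogen. The two ends of the alkene look quite different, and so do the two ends of the chain.

Each end of the chain has to pick up one alkene carbon, and there are two ways to pair them. The methyl-bearing carbon at carbon path is drawn as `FC(F)[C:4]#[N+:7][S-:5].COC[CH:6]=[C:8](C)C>>COC[C@H:6]1[S:5][N:7]=[C:4](C(F)F)[C:8]1(C)C`. Here C4-C8 forms and S5-C6 forms, and the product is `COC[C@H:6]1[S:5][N:7]=[C:4](C(F)F)[C:8]1(C)C`, with the two methyl groups on the ring carbon bonded to C4. The methyl-bearing carbon at sulfur path is drawn as `FC(F)[C:4]#[N+:7][S-:5].COC[CH:6]=[C:8](C)C>>COC[C@H:6]1[C:4](C(F)F)=[N:7][S:5][C:8]1(C)C`. Here C4-C6 forms and S5-C8 forms, and the product is `COC[C@H]1C(C(F)F)=NSC1(C)C`, with the two methyl groups on the ring carbon bonded to sulfur.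

Either way the product holds a five-membered ring with one sulfur, one nitrogen and three carbons. Two bonds form on each path. The alkene bond C6-C8 drops to a single bond on both, and C4-N7, drawn triple in the reactant, is drawn double in both products. Each product is drawn with a defined centre at C6, the ring carbon that keeps its hydrogen and its methoxymethyl group. The two products have the same formula, and a chemist planning to make one of them needs to know how the two pairings compare.

That leaves plain questions. What does each transition state look like? Which pairing has the lower barrier, and by how much? Do the two products differ in energy?

The bonds come before the energies. By bond order is meant the Wiberg bond order in the IAO basis, at B3LYP-D3(BJ)/def2-SVP. Start with the pairing of C4 to C8 and S5 to C6. Here C4-C8 has covered 24% of the way to its product bond order at the transition state of the methyl-bearing carbon at carbon path, and S5-C6 has covered 22% of the way to its product bond order. Now take the other pairing, C4 to C6 and S5 to C8. The calculation finds that C4-C6 has covered 27% of the way to its product bond order at the transition state of the methyl-bearing carbon at sulfur path, and that S5-C8 has covered 18% of the way to its product bond order.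

The next question is the height of each barrier. Barriers are counted from the separated molecules; unless something else is named they are given in electronic energy, in the gas phase, at ωB97M-V/def2-TZVP//B3LYP-D3(BJ)/def2-SVP. In the calculation, going from the methyl-bearing carbon at carbon path to the methyl-bearing carbon at sulfur path lowers the barrier in electronic energy above the separated molecules at ωB97M-V/def2-TZVP//B3LYP-D3(BJ)/def2-SVP in the gas phase by 1.3 kcal/mol, from 7.9 kcal/mol to 6.6 kcal/mol. The methyl-bearing carbon at sulfur path is favoured over the methyl-bearing carbon at carbon path, of the paths computed.

Where do the two saddle points differ? Start with how far along the way from reactants to product each one stands. The transition state is early in both paths, and the mean share of their change in bond order that the two forming bonds have made at the transition state of the methyl-bearing carbon at carbon path, 23%, and that at the transition state of the methyl-bearing carbon at sulfur path, 23%, are about the same. How evenly is the bond making shared out at each saddle point? The synchronicity at the transition state of the methyl-bearing carbon at carbon path, 0.95, is larger than that at the transition state of the methyl-bearing carbon at sulfur path, 0.81.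

Now the products. Both rings hold the same atoms and the same groups, arranged in two different ways. The reaction energy in electronic energy between the separate, relaxed molecules of the two sides at ωB97M-V/def2-TZVP//B3LYP-D3(BJ)/def2-SVP in the gas phase on the methyl-bearing carbon at carbon path, -61.5 kcal/mol, and that on the methyl-bearing carbon at sulfur path, -62.5 kcal/mol, are about the same. For a further pair of barrier values from the calculation, the barrier in electronic energy above the separated molecules at B3LYP-D3(BJ)/def2-SVP in the gas phase on the methyl-bearing carbon at carbon path, 1.8 kcal/mol, is higher than that on the methyl-bearing carbon at sulfur path, -0.1 kcal/mol.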